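You start with what sits on or next to the reacting atoms in `[N-:9]=[N+:4]=[O:1].CCO[C:6](C)=[CH2:8]>>CCO[C@:6]1(C)[O:1][N:4]=[N:9][CH2:8]1`. As drawn, from left to right, this step is a 1,3-dipolar cycloaddition of nitrous oxide to an alkene. What do you see on the alkene? Its carbon C6 carries an ethoxy group, bound through the ether oxygen, and a methyl group, while its other carbon, C8, is a methylene end with two hydrogens. And on the other molecule? It is a chain of three atoms, O1, N4 and N9, with a formal plus charge on the middle atom N4, a formal minus charge on the terminal atom N9, and no substituent anywhere. Which bonds change? Two bonds form: O1-C6 and N9-C8. C6-C8 drops to a single bond, and O1-N4 drops to a single bond too. What do you get? The product is a five-membered ring with no formal charges, its one double bond lying between N4 and N9. All barriers rest on electronic energies from B3LYP-D3(BJ)/def2-SVP; each barrier stands above the separated molecules; every structure stays as optimised in the gas phase; a solvent model changes the energy alone. This step's barrier is 21.9 kcal/mol in a conductor-like polarizable continuum model of acetonitrile and 20.2 kcal/mol in the SMD (solvation model based on density) continuum model of acetonitrile; the shift with the change of model is -1.7 kcal/mol. Looking at all 284 counted steps of this class, a median shift of -1.5 kcal/mol is found, and a span of -1.9 kcal/mol to -1.2 kcal/mol for eight of ten; this step is one of the counted; it lies within that span. When a further step of the class is taken up, the class's rule gives that step's barrier in the SMD model of acetonitrile as the one in the conductor-like model of acetonitrile less 1.5 kcal/mol, the margin being 0.4 kcal/mol, the span's greatest distance from the median; that margin is on the change of model alone. With this step's own numbers the rule reads 21.9 kcal/mol less 1.5 kcal/mol, or 20.4 kcal/mol; the barrier computed in the SMD model of acetonitrile is 20.2 kcal/mol, a distance of 0.2 kcal/mol, inside the margin; had nothing been taken off, 1.7 kcal/mol would lie between the two.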